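`C[C:9](=[O:7])[C:6](c1ncco1)=[C:4]=[O:2].CO[C:8]#[CH:3]`

The bonds to make are O7-C8 and C4-C3, and the reaction they belong to is `C[C:9](=[O:7])[C:6](c1ncco1)=[C:4]=[O:2].CO[C:8]#[CH:3]>>CO[c:8]1[o:7][c:9](C)[c:6](-c2ncco2)[c:4](=[O:2])[cH:3]1`. As drawn, from left to right, this step is a [4+2] cycloaddition of an alpha-oxoketene with an alkyne to a 4H-pyran-4-one.

Left-hand molecule, the ketene partner: C4 sits in the middle of a cumulated pair of double bonds, with O2 on one side and C6 on the other. C6 carries two groups. One is an acetyl group, with C9 as its carbonyl carbon, O7 as its carbonyl oxygen and a methyl group on C9. The other is an oxazole ring, five-membered, joined through the carbon between its nitrogen and its oxygen.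

Alkyne partner: this is methoxyacetylene. C8 and C3 share the triple bond, C8 carries the methoxy group, and C3 is the terminal carbon with its hydrogen.

The product is a six-membered ring with one oxygen in it. Now the walk by labels: O7, the old acetyl oxygen, is the ring oxygen, bonded to C9 and, through the new bond O7-C8, to the methoxy-bearing carbon. C3 links C8 to C4 through the new bond C4-C3, and C4, with O2 on it, is the ring's carbonyl carbon. C6 closes the ring between C4 and C9.

Note for later: two bonds form, and no pair of bonded atoms comes apart on the product side. The rest is a reshuffling of bond orders. O7-C9 drops to a single bond. C9-C6 rises to a double bond. C6-C4 drops to a single bond. C8-C3, triple in the alkyne, is a double bond in the ring.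

The geometries come from B3LYP-D3(BJ)/def2-SVP and stay the same at both levels; reaction energies are differences between the separate, relaxed molecules of the two sides; all energies are electronic energies in the gas phase. This step's reaction energy is -69.9 kcal/mol at B3LYP/def2-SVP and -76.0 kcal/mol at B3LYP-D3(BJ)/def2-SVP; the shift is -6.1 kcal/mol. Over 277 counted steps of this class, the same change of level shifts the reaction energy by -6.0 kcal/mol in the median, by -7.2 kcal/mol to -4.8 kcal/mol in eight of ten; this step, one of those counted, lies inside that span. For a further step in this class, take 6.0 kcal/mol off its reaction energy at B3LYP/def2-SVP to estimate the one at B3LYP-D3(BJ)/def2-SVP, usually to within 1.2 kcal/mol (how far the span above reaches from its median); the margin is on the shift between the two levels alone, not on how accurate either level is. This step by the rule: -69.9 kcal/mol less 6.0 kcal/mol comes to -75.9 kcal/mol, against -76.0 kcal/mol at B3LYP-D3(BJ)/def2-SVP, a gap of 0.1 kcal/mol, inside the margin.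

How often such an estimate holds was counted on some computed cases of the class; for further cases it may hold less often.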